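The forecaster reasoned from the drawing `N#Cc1cccc([N:8]=[N+:1]=[N-:9])c1.NC(=O)[CH:3]=[CH2:5]>>N#Cc1cccc([N:8]2[N:1]=[N:9][CH2:5][C@H:3]2C(N)=O)c1` that N9 and C5 should make the better-matched pair, having mistaken N9 for the azide's nucleophilic end, which is N8.

As drawn, from left to right, this step is a 1,3-dipolar cycloaddition of an azide to an alkene.

Partner A is `N#Cc1cccc([N:8]=[N+:1]=[N-:9])c1`, which bears N1, N8 and N9, and partner B is `[CH2:5]=[CH:3]C(N)=O`, which bears C3 and C5.

N8 carries the aryl ring with its cyano group, and C3 carries the amide. The new ring holds five atoms: N8, N1, N9, C5 and C3.

The forecaster reasoned, mistakenly, that the highest occupied orbital of partner A should have its larger lobe on N9; in an azide that lobe is on the substituted nitrogen, here N8. The lowest unoccupied orbital of partner B should likewise have its larger lobe on C5. The forecaster expected N9-C5 to be the shorter of the two new bonds at the transition state, and N8-C3 should be somewhat longer. Both should still be long next to their lengths in the product.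

For the height of the barrier, the forecaster thought the cyano group should lower the highest occupied orbital of partner A somewhat. It judged that the amide would be only a moderate activator. It reasoned that partner A would have to bend out of its straight line, which should make the step somewhat slow. It concluded that the barrier would be typical for an addition of this sort.

The forecaster concluded that the transition state would be early, because the step should be quite exothermic and the new bonds should still be long.

Now the calculation, and the shape of the path. The path has a single stage, and its saddle point has a single imaginary frequency of 361i cm-1. In the transition state on this path, the amide carbonyl group is s-trans to the reacting C3-C5 double bond.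

The new bonds come next. Take N9-C5, where the optimised structure has N9-C5 measuring 2.08 Å at the transition state.

The forecast of 2.15 Å for N9-C5 was 0.07 Å too long, which counts as a hit.

On the other side of the ring, the same structure has N8-C3 measuring 2.16 Å.

The forecast of 2.30 Å for N8-C3 was 0.14 Å too long, which counts as a hit.

The product has N9-C5 measuring 1.48 Å at the product end of the path and N8-C3 measuring 1.46 Å.

To go beyond plain lengths, bond orders are Wiberg bond orders in the IAO basis and charges are IAO charges, at B3LYP-D3(BJ)/def2-SVP. Among the bonds already present in the two partners, the saddle point shows N8-N1 with a bond order of 1.41 at the transition state, N1-N9 with a bond order of 2.06 and C3-C5 with a bond order of 1.51.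

How far have the new bonds come? N8-C3 stands at 31% of its change in bond order, and N9-C5 stands at 40% of its change in bond order. On average the two forming bonds stand at 36% of their change in bond order.

The blind forecast that the transition state would be early holds: this is an early transition state.

What about charge passing between the two molecules at that point? Partner B has given up 0.07 e of charge at the transition state, and partner A has taken up 0.07 e of charge at the transition state.

Now the energies. For these, what follows is electronic energy at ωB97M-V/def2-TZVP on geometries from B3LYP-D3(BJ)/def2-SVP in the gas phase wherever nothing else is named, with each barrier counted from the separated molecules. Over the whole step, the calculation has a reaction energy in electronic energy between the separate, relaxed molecules of the two sides at ωB97M-V/def2-TZVP//B3LYP-D3(BJ)/def2-SVP in the gas phase that comes to -31.5 kcal/mol.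

The price of reaching the saddle point comes in parts, starting with 22.4 kcal/mol of electronic energy to distort partner A into its transition-state shape at B3LYP-D3(BJ)/def2-SVP in the gas phase. Next to it stands 7.6 kcal/mol of electronic energy to distort partner B into its transition-state shape at B3LYP-D3(BJ)/def2-SVP in the gas phase. Against these two stands an electronic interaction energy of -19.4 kcal/mol between the two distorted partners at the transition state at B3LYP-D3(BJ)/def2-SVP in the gas phase. The 22.4 kcal/mol of electronic energy to distort partner A, the 7.6 kcal/mol of electronic energy to distort partner B and the electronic interaction energy of -19.4 kcal/mol between them add up to the barrier of 10.6 kcal/mol in electronic energy above the separated molecules at B3LYP-D3(BJ)/def2-SVP in the gas phase.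

The main figure for this step is a barrier in electronic energy above the separated molecules at ωB97M-V/def2-TZVP//B3LYP-D3(BJ)/def2-SVP in the gas phase that comes to 17.7 kcal/mol.

The blind forecast of 18.0 kcal/mol for the barrier in electronic energy above the separated molecules at ωB97M-V/def2-TZVP//B3LYP-D3(BJ)/def2-SVP in the gas phase was 0.3 kcal/mol too high, which counts as a hit.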